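The question is how high the barrier of the step `O=C1CC[N+:9](=[CH2:3])[N-:8]1.CCOC(=O)C[C:4]#[CH:6]>>CCOC(=O)C[C:4]1=[CH:6][CH2:3][N:9]2CCC(=O)[N:8]21` stands and what its transition state looks like.

The forecaster could see the structures, the bonds that change, the level and the medium, and it could see no number of the calculation. As drawn, from left to right, this step is a 1,3-dipolar cycloaddition of an azomethine imine to an alkyne. Partner A is `[CH2:3]=[N+:9]1CCC(=O)[N-:8]1`, which bears C3, N8 and N9, and partner B is `[CH:6]#[C:4]CC(=O)OCC`, which bears C4 and C6. The ring of partner A holds five atoms. In partner A, C3 is the methylene carbon doubly bonded to N9, which bears the positive charge, and N8 bears the negative charge and sits next to the ring carbonyl. In partner B, C4 is the internal alkyne carbon and carries the methylene tied to the ester group, and C6 is the terminal carbon with its hydrogen. Two bonds form, C3-C6 and N8-C4. C3-N9 drops to a single bond and C6-C4 drops to a double bond. The product holds a new five-membered ring fused to the old one.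

The forecaster judged the azomethine imine to be a stabilized, delocalized dipole. It reasoned that an alkyne would be a poorer partner than an alkene because the triple bond was stiff and the forming ring had to bend it. It thought the ester group too remote to offer much activation. The forecaster inferred its barrier from these three points. The forecaster reasoned that the methylene end C3 was the softer terminus and mistook it for the more nucleophilic one, which in an azomethine imine is the end nitrogen, here N8. It argued that the terminal carbon C6 would be the more accessible alkyne carbon. In line with its mistake about C3, it judged N8 less nucleophilic because the ring carbonyl delocalized its charge. The forecaster expected N8-C4 to trail C3-C6 at the transition state, with both bonds still long. The transition state itself should sit midway between the reactants and the product.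

The answer begins at the saddle point, and the calculation locates one with a single imaginary frequency of 404i cm-1; the path runs in one stage. The optimised structure has C3-C6 measuring 2.11 Å at the transition state; the forecast of 2.20 Å for C3-C6 was 0.09 Å too long, which counts as a hit. On the nitrogen side stands N8-C4 measuring 2.39 Å, and the forecast of 2.45 Å for N8-C4 was 0.06 Å too long, which counts as a hit. For scale, the path closes with C3-C6 measuring 1.51 Å at the product end of the path and N8-C4 measuring 1.40 Å.

Now for the height of the climb. Unless something else is named, an energy here is a free energy (low modes after Grimme, 1 M) at ωB97M-V/def2-TZVP on geometries from B3LYP-D3(BJ)/def2-SVP in the gas phase and a barrier is counted from the complex of the two partners. One set of structures, the saddle point and the minima on both sides as optimised at B3LYP-D3(BJ)/def2-SVP, gives a barrier in free energy (low modes after Grimme, 1 M) above the complex of the two partners in the gas phase of 14.2 kcal/mol at B3LYP-D3(BJ)/def2-SVP, 17.1 kcal/mol at M06-2X/6-311+G(d,p), 14.9 kcal/mol at M06-2X/6-31G(d), 18.0 kcal/mol at M06-2X/def2-TZVP and 17.2 kcal/mol at ωB97M-V/def2-TZVP. The blind forecast of 23.0 kcal/mol for the barrier in free energy (low modes after Grimme, 1 M) above the complex of the two partners at ωB97M-V/def2-TZVP//B3LYP-D3(BJ)/def2-SVP in the gas phase was 5.8 kcal/mol too high. Beyond the saddle point lies a reaction energy of -45.6 kcal/mol at ωB97M-V/def2-TZVP//B3LYP-D3(BJ)/def2-SVP in the gas phase, in free energy (low modes after Grimme, 1 M), between the minima at the two ends of the path.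

What does it cost to bring the partners into the shape of the saddle point? The electronic distortion energy of partner B at B3LYP-D3(BJ)/def2-SVP in the gas phase, 10.8 kcal/mol, is smaller than that of partner A, 12.8 kcal/mol. Next to those two stands an electronic interaction energy of -27.3 kcal/mol between the two distorted partners at the transition state at B3LYP-D3(BJ)/def2-SVP in the gas phase. Of the two frontier orbital pairings, the gap from the HOMO of partner B to the LUMO of partner A at B3LYP-D3(BJ)/def2-SVP, 5.8 eV, is smaller than the gap from the HOMO of partner A to the LUMO of partner B at B3LYP-D3(BJ)/def2-SVP, 6.3 eV.

What remains is the look of the transition state, and that turns on how far each bond has come. By bond order is meant the Wiberg bond order in the IAO basis, by charge the IAO charge, at B3LYP-D3(BJ)/def2-SVP. The forming bonds stand at a C3-C6 bond order of 0.38 at the transition state and an N8-C4 bond order of 0.22. Within the two partners, the same point has a C3-N9 bond order of 1.38 and a C6-C4 bond order of 2.50. C3-C6 has covered 37% of the way to its product bond order, and N8-C4 has covered 20% of the way to its product bond order. The two forming bonds have made 28% of their change in bond order on average, with a synchronicity of 0.70 at the transition state. Of the stretching of the two forming bonds in the imaginary mode, C3-C6 makes up 74%. Along the path C3-C6 changes before N8-C4. The blind forecast that the transition state would be central does not hold: this is an early transition state.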